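`C[C:1]#[N+:7][S-:2].FC(F)(F)[C:8]#[CH:3]>>C[c:1]1[n:7][s:2][cH:3][c:8]1C(F)(F)F`

`CC(C)(C)[C:1]#[N+:7][S-:2].FC(F)(F)[C:8]#[CH:3]>>CC(C)(C)[c:1]1[n:7][s:2][cH:3][c:8]1C(F)(F)F`

One class holds both reactions shown: taken from left to right as drawn, either one is a 1,3-dipolar cycloaddition of a nitrile sulfide to an alkyne.

The two structures differ in one group: a methyl group in the methyl member, a tert-butyl group in the tert-butyl member. On the left-hand side of each reaction stand two molecules. One is a nitrile sulfide, a chain of the three atoms C1, N7 and S2, with the triple bond C1-N7, a positive formal charge on N7 and a negative formal charge on S2. The other is an alkyne with the triple bond C8-C3; C8 bears a trifluoromethyl group and C3 a hydrogen. On the right-hand side stands one neutral molecule, with a five-membered ring of C1, N7, S2, C3 and C8. In both members two bonds form, C1-C8 and S2-C3, and they close that ring. The two triple bonds are gone from the right-hand side: C1-N7 and C8-C3 are ring bonds there, and the formal charges have disappeared. The varied group is bonded directly to C1 on each side. C1 is an atom whose bonds change: it carries the triple bond on the left-hand side and the new bond C1-C8 on the right-hand side, where the adjacent ring atom C8 bears the trifluoromethyl group.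

The four reaction energies are computed at B3LYP-D3(BJ)/def2-SVP for the gas phase; a reaction energy is, for both members, the difference between the separate, relaxed molecules of the two sides, left-hand side subtracted from right-hand side; structures are not part of the comparison: reactants and products are those of B3LYP-D3(BJ)/def2-SVP, and so are the harmonic frequencies; lower means further towards the negative; at 1.0 kcal/mol or less apart, two reaction energies are too close to call; each free energy is that of ideal gases at 1 atm and 298.15 K; a product that is one molecule has less free motion than the two reactants had, and only the free energy counts that loss of entropy.

In electronic energy the reaction energy of the methyl member is -87.7 kcal/mol and that of the tert-butyl member -85.2 kcal/mol: a difference of 2.5 kcal/mol, and the methyl member lies lower.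

For the reaction energy in free energy the calculation returns -71.4 kcal/mol for the methyl member and -67.1 kcal/mol for the tert-butyl member; the methyl member's reaction energy is the lower of the two, by 4.3 kcal/mol.

The tert-butyl member's reaction energy less the methyl member's equals the energy of an exchange on paper, in which the tert-butyl member's reaction runs forwards and the methyl member's backwards.

The shifts from electronic energy to free energy are +16.3 kcal/mol (the methyl member) and +18.1 kcal/mol (the tert-butyl member); the difference between the two changes by 1.8 kcal/mol, from +2.5 kcal/mol to +4.3 kcal/mol.

From 281 reactions of this class 363 pairs were formed and counted: signs aside, the median is 16.9 kcal/mol for a reaction energy's shift and 0.3 kcal/mol for a difference's change, and 0.8 kcal/mol bounds the change in eight pairs out of ten; a lower member can be named in electronic energy in 186 pairs: in free energy the same member is lower in 170, the other in none, and the call is too close in 16; this pair is part of that count.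

On a further pair from this class, carry the difference in electronic energy over unchanged; eight times out of ten the difference in free energy lies within 0.8 kcal/mol of that; of the 186 ranked pairs the ranking survives in 170; one reaction energy alone shifts by 16.9 kcal/mol in the median, at least double the 0.3 kcal/mol of a difference; agreement between the two settings is counted; the accuracy of the harmonic treatment is a separate matter.

This pair's own difference changes by 1.8 kcal/mol between the two settings, outside the rule's 0.8 kcal/mol; the ranking is the same both times: the methyl member lies lower in electronic energy and in free energy.

How often such an estimate holds was counted on some computed cases of the class; for further cases it may hold less often.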